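Notes for later, one step: `CCS[C:1]([O:9][CH2:4][CH:5]=[CH2:2])=[S:3]>>CCS[C:1](=[O:9])[S:3][CH2:2][CH:5]=[CH2:4]`.

An ethylthio group sits on C1, and C1 also holds S3 by a double bond and O9 by a single bond. O9 carries an allyl chain through the methylene carbon C4; C5 is the middle carbon of that chain, and C2 is its terminal methylene, double-bonded to C5. The step drawn here, read from left to right, is a [3,3] rearrangement of an O-allylic thiono compound to the S-allylic thiolo compound, drawn as one step.

The left side is the thiono compound: sulfur in the double bond at C1, allyl chain on oxygen. The right side is the thiolo compound, where C1 keeps the ethylthio group, O9 is its carbonyl oxygen, and S3 carries the allyl chain through C2. In that chain C5 is again the middle carbon, and C4 is now the terminal methylene. S3-C2 is the new bond, and O9-C4 is lost. C1-O9 rises to a double bond, and S3-C1 drops to a single bond. C4-C5 rises to a double bond, and C5-C2 drops to a single bond.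

Electronic energies in the gas phase are used throughout; a reaction energy is the difference between the reactant and the product, each at its lowest located minimum; one set of geometries, optimised at B3LYP-D3(BJ)/def2-SVP, serves both levels. At B3LYP-D3(BJ)/def2-SVP this step's reaction energy is -14.1 kcal/mol; at B3LYP-D3(BJ)/def2-TZVP it is -16.4 kcal/mol; the shift is -2.3 kcal/mol. Among the 367 steps counted for this class, the same change of level shifts the reaction energy by -2.3 kcal/mol in the median, by -2.7 kcal/mol to -1.8 kcal/mol in eight of ten; this step, one of those counted, lies inside that span. For a further step of this class, take 2.3 kcal/mol off its reaction energy at B3LYP-D3(BJ)/def2-SVP to estimate the one at B3LYP-D3(BJ)/def2-TZVP, allowing 0.5 kcal/mol (how far that span reaches from its median); the margin tells how well the one level can stand in for the other in this class, not how accurate either is. On this step -14.1 kcal/mol less 2.3 kcal/mol gives -16.4 kcal/mol, which is the value computed at B3LYP-D3(BJ)/def2-TZVP to the tenth; the rule aside, 2.3 kcal/mol separates the value at B3LYP-D3(BJ)/def2-SVP from the value at B3LYP-D3(BJ)/def2-TZVP.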